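Student: In `Fc1cccc([C:7]#[N+:5][O-:1])c1.FC(F)(F)[C:3]#[CH:2]>>Fc1cccc(-[c:7]2[n:5][o:1][c:3](C(F)(F)F)[cH:2]2)c1`, which bonds have to be made and broken, and what does the calculation give for the barrier of this step?

Tutor: Two bonds have to be made, C7-C2 and O1-C3, and no bond breaks as drawn. As drawn, from left to right, this step is a 1,3-dipolar cycloaddition of a nitrile oxide to an alkyne. The nitrile oxide, `[O-:1][N+:5]#[C:7]c1cccc(F)c1`, is a chain of three atoms, C7, N5 and O1, with a triple bond between C7 and N5 and a single bond between N5 and O1. N5 carries a formal plus charge and O1 a formal minus charge. C7 bears a benzene ring, and that ring has a fluorine meta to C7. The alkyne, `[CH:2]#[C:3]C(F)(F)F`, is terminal, with a triple bond between C2 and C3. C2 carries the hydrogen and C3 carries the trifluoromethyl group. In the product, `Fc1cccc(-[c:7]2[cH:2][c:3](C(F)(F)F)[o:1][n:5]2)c1`, a ring of five atoms stands in the order O1, N5, C7, C2, C3, and that ring is an isoxazole. The two triple bonds of the reactants, C7-N5 and C2-C3, are drawn as double bonds in this ring, and the product has no formal charges. The barriers told here are electronic energies, all at B3LYP-D3(BJ)/def2-SVP; as its zero a barrier has the separated molecules; the structures are the gas-phase ones throughout, and a solvent model is laid on them in single-point calculations. In the gas phase this step's barrier is 9.0 kcal/mol; in a conductor-like polarizable continuum model of toluene it is 9.5 kcal/mol, and the shift is +0.5 kcal/mol. Among the steps counted for the class, 285 in all, the barrier shifts by a median of +1.1 kcal/mol, in eight of ten steps by +0.6 kcal/mol to +1.6 kcal/mol; this step is one of the counted; it lies below that span. As for a further step of this class, the estimate of the barrier in the conductor-like model of toluene is the value in the gas phase plus 1.1 kcal/mol, in most cases within 0.5 kcal/mol, the span's greatest distance from the median; no error of a continuum model is in that margin, only the spread of the shift. With this step's own numbers the rule reads 9.0 kcal/mol plus 1.1 kcal/mol, or 10.1 kcal/mol; in the conductor-like model of toluene the calculation finds 9.5 kcal/mol, so that 0.6 kcal/mol lies between the two, outside the margin; the barrier in the gas phase, left as it is, lies 0.5 kcal/mol from the value computed in the conductor-like model of toluene: nearer than the rule's estimate.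

How often such an estimate holds was counted on some computed cases of the class; for further cases it may hold less often.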